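Study note on one step, reading the groups off `CS[CH:5]=[C:6]=O.C1C[CH:1]=[CH:8]O1>>CS[C@@H:5]1[C:6](=O)[C@H:8]2OCC[C@@H:1]12`: C5 carries a methylthio group, attached through sulfur, and one hydrogen; C6 carries the ketene oxygen; C8 is bonded to the ring oxygen and one hydrogen; C1 is bonded to a ring methylene carbon and one hydrogen. As drawn, from left to right, this step is a [2+2] cycloaddition of a ketene with an alkene to a cyclobutanone. The ketene is open-chain, with a double bond between C5 and C6 and a second double bond from C6 to its oxygen. The alkene is a five-membered ring of four carbons and one oxygen, with its double bond between C1 and C8. Two bonds form: C5-C1 and C6-C8. C5-C6 drops to a single bond, and C8-C1 drops to a single bond. The new four-membered ring runs C5, C6, C8, C1, and it shares the C8-C1 edge with the five-membered ring. C5 and C8 end up diagonally across the four-membered ring from each other. The product is drawn with defined configuration at C5, C8 and C1. One level serves throughout, B3LYP-D3(BJ)/def2-SVP, and the energies are electronic; no structure was relaxed in a solvent model: each such model acts on the gas-phase geometries as they are; a barrier is counted from the separated molecules. In the gas phase this step's barrier is 17.8 kcal/mol; in a conductor-like polarizable continuum model of toluene it is 16.2 kcal/mol, and the shift is -1.6 kcal/mol. Taking the 79 counted steps of the class together, the barrier shifts by a median of -1.7 kcal/mol, in eight of ten steps by -3.1 kcal/mol to -0.9 kcal/mol; this step is one of the counted; it lies within that span. Should a further step of the class come up, the barrier in the gas phase less 1.7 kcal/mol serves as the estimate of the one in the conductor-like model of toluene; the margin on that is 1.4 kcal/mol, the span's greatest distance from the median; the margin speaks of the shift alone and leaves open whether the continuum model is right; the margin of this class is larger than half of its median shift (1.4 kcal/mol against 1.7 kcal/mol): in eight of ten counted steps the barrier shifts the same way, by -3.1 kcal/mol at one end and -0.9 kcal/mol at the other. With this step's own numbers the rule reads 17.8 kcal/mol less 1.7 kcal/mol, or 16.1 kcal/mol; the barrier computed in the conductor-like model of toluene is 16.2 kcal/mol; the gap, 0.1 kcal/mol, lies inside the margin; the barrier in the gas phase, left as it is, lies 1.6 kcal/mol from the value computed in the conductor-like model of toluene. On the same geometries the more reliable ωB97M-V/def2-TZVP gives this step a gas-phase barrier of 25.9 kcal/mol.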